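A trifluoromethyl group and a furan ring stand on neighbouring carbons of the four-membered ring in `O=[C:6]1[CH:4]=[C:7](C(F)(F)F)[C@H:8]1c1ccco1>>O=[C:6]=[CH:4]/[C:7](C(F)(F)F)=[CH:8]/c1ccco1`. The step drawn here, read from left to right, is an electrocyclic ring opening of a cyclobutenone to a vinylketene.

The starting material `O=[C:6]1[CH:4]=[C:7](C(F)(F)F)[C@H:8]1c1ccco1` has four carbons in its ring. C6 is the carbonyl carbon: its oxygen stands outside the ring, and its two ring bonds run to C4 and C8. C4 carries one hydrogen and shares the ring's carbon-carbon double bond with C7. C7, the other end of that double bond, carries the trifluoromethyl group. C8 carries one hydrogen and the furan ring, attached through the furan carbon next to the furan oxygen. C8 is bonded to C7 and to C6, and it is the one stereocentre in the molecule.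

The reacting carbons are therefore flanked by three different things: the carbonyl oxygen on C6, the trifluoromethyl group on C7 and the furan ring on C8. The furan ring appears unchanged on both sides of the arrow, and the three fluorines stay on their carbon.

One bond breaks: C6-C8 breaks, and that opens the four-membered ring. The other three changes lie along the remaining carbon chain. C6-C4 rises to a double bond, C7-C8 rises to a double bond, and C4-C7 drops to a single bond.

The product `O=[C:6]=[CH:4]/[C:7](=[CH:8]/c1ccco1)C(F)(F)F` is an open chain with a new ketene unit, in which C6 bears its oxygen and a double bond to C4, and a new alkene, in which C7 bears the trifluoromethyl group and C8 bears the furan ring and one hydrogen.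

In this class one molecule passes through the saddle point; level, geometries and harmonic frequencies: B3LYP-D3(BJ)/def2-SVP, gas phase; both barriers count from the minimum at the reactant end of the path. The energy that vibrations keep at absolute zero, the zero-point energy, differs between starting point and saddle point: that difference is added. This reaction's barrier: 18.9 kcal/mol in electronic energy, 17.2 kcal/mol with zero-point energy; the correction is -1.7 kcal/mol. Four in five of 96 counted reactions of the class show a correction from -1.8 kcal/mol to -1.4 kcal/mol, median -1.6 kcal/mol. What to try on a further reaction of the class: take off 1.6 kcal/mol, allow a margin of 0.2 kcal/mol; at least four cases in five stayed inside that. Here: 18.9 kcal/mol less 1.6 kcal/mol leaves 17.3 kcal/mol, against 17.2 kcal/mol computed: 0.1 kcal/mol apart, inside the margin.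

How often such an estimate holds was counted on some computed cases of the class; for further cases it may hold less often.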